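`C[C:6](C)=[C:3]=O.CC(Cl)=[C:4]=[O:8]`

Which bonds have to be made and broken at C3, C4, C6 and O8 in `C[C:6](C)=[C:3]=O.CC(Cl)=[C:4]=[O:8]>>C/C(Cl)=[C:4]1\[C:6](C)(C)[C:3](=O)[O:8]1`?

As drawn, from left to right, this step is a [2+2] cycloaddition of two ketenes to a 4-alkylidene beta-lactone (the diketene type).

Two bonds form, C6-C4 and C3-O8, and each joins one ketene to the other. No bond is broken outright as drawn. C6-C3 drops to a single bond, and C4-O8 drops to a single bond.

One ketene, `C[C:6](C)=[C:3]=O`, has two methyl groups on C6 and a doubly bonded oxygen on C3. The other ketene, `CC(Cl)=[C:4]=[O:8]`, has O8 as the doubly bonded oxygen on C4, and C4 is doubly bonded on its other side to a carbon bearing a methyl group and a chlorine atom.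

The product `C/C(Cl)=[C:4]1\[C:6](C)(C)[C:3](=O)[O:8]1` holds a four-membered ring of three carbons and one oxygen. In this ring, C6 links C3 to C4, and O8 also links C3 to C4. C6 is bonded to four carbons: its two methyl groups, C3 and C4. C3 is a carbonyl carbon, with its doubly bonded oxygen outside the ring. C4 has a double bond outside the ring, to the carbon with the methyl group and the chlorine atom.

The comparison is of electronic energies in the gas phase; only the level of the energy changes: the geometries are those of B3LYP-D3(BJ)/def2-SVP; reaction energies are differences between the separate, relaxed molecules of the two sides.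

This step's reaction energy reads -38.6 kcal/mol at B3LYP-D3(BJ)/def2-SVP and -32.7 kcal/mol at B3LYP-D3(BJ)/def2-TZVP: a shift of +5.9 kcal/mol.

Over 134 counted steps of this class, the same change of level shifts the reaction energy by +6.4 kcal/mol in the median, by +5.9 kcal/mol to +7.2 kcal/mol in eight of ten; this step is not among those counted; it lies at the lower end of that span.

As to a further step of the class, its reaction energy at B3LYP-D3(BJ)/def2-SVP plus 6.4 kcal/mol stands for the one at B3LYP-D3(BJ)/def2-TZVP; the margin is 0.8 kcal/mol (how far the span above reaches from its median); what the margin covers is the shift's spread among the counted steps, not the error of either level.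

This step by the rule: -38.6 kcal/mol plus 6.4 kcal/mol comes to -32.2 kcal/mol, against -32.7 kcal/mol at B3LYP-D3(BJ)/def2-TZVP, 0.5 kcal/mol away, inside the margin. With the geometries unchanged, a better level, ωB97M-V/def2-TZVP, gives this step a reaction energy of -40.4 kcal/mol.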